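A trimethylsilyl group and a formyl group sit on or next to the reacting atoms in `C[Si](C)(C)[N:1]=[N+:8]=[N-:9].C/[CH:5]=[CH:4]/C=O>>C[Si](C)(C)[N:1]1[N:8]=[N:9][C@H:4](C=O)[C@H:5]1C`. As drawn, from left to right, this step is a 1,3-dipolar cycloaddition of an azide to an alkene. The azide `C[Si](C)(C)[N:1]=[N+:8]=[N-:9]` is a chain of three nitrogens, N1, N8 and N9. N1 is bonded to N8 and to a silicon atom that carries three methyl groups. As drawn, N8 has a formal positive charge, N9 at the free end of the chain has a formal negative charge, and N1 has no formal charge. The alkene `C/[CH:5]=[CH:4]/C=O` is a chain of four carbons whose carbon-carbon double bond joins C4 and C5. C4 bears one hydrogen and the formyl group; C5 bears one hydrogen and a methyl group. The methyl and formyl groups stand trans across that double bond. Each end of the nitrogen chain meets one alkene carbon: N1, which bears the silicon, pairs with C5, which bears the methyl group, and N9 pairs with C4, which bears the formyl group. N1-C5 forms, and N9-C4 forms. N1-N8 drops to a single bond, and C5-C4 drops to a single bond. N8 and N9 are joined by a double bond in the azide as drawn and in the product as drawn. No bond to silicon, to the methyl group or within the formyl group is among those that change. The product `C[C@@H:5]1[C@@H:4](C=O)[N:9]=[N:8][N:1]1[Si](C)(C)C` has a new five-membered ring of three nitrogens and two carbons, and the formal charges of the azide are gone. N1 now bears silicon, N8 and C5; N9 bears N8 and C4; C4 bears hydrogen, the formyl group, N9 and C5; C5 bears hydrogen, the methyl group, N1 and C4. Counted from the separated molecules; in this class two molecules meet at the saddle point; all at B3LYP-D3(BJ)/def2-SVP in the gas phase, the geometries and harmonic frequencies too. The energy that vibrations keep at absolute zero, the zero-point energy, differs between starting point and saddle point: that difference is added. The barrier goes from 12.7 kcal/mol in electronic energy to 14.0 kcal/mol with zero-point energy: by +1.3 kcal/mol. 470 reactions counted for the class: a median correction of +1.1 kcal/mol, four in five between +0.9 kcal/mol and +1.4 kcal/mol. Adding 1.1 kcal/mol to the electronic barrier of each of these reactions gave the one with zero-point energy to within 0.3 kcal/mol in at least four cases in five: the margin to keep. This reaction's own sum, 13.8 kcal/mol, misses the computed 14.0 kcal/mol by 0.2 kcal/mol: inside the margin.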